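Notes to self on the ring closure of `[CH:5]#[N+:4][NH-:1]` with `CO/[CH:9]=[CH:2]\C`, giving `CO[C@H:9]1[NH:1][N:4]=[CH:5][C@H:2]1C`.

Start with what sits where. In the three-atom partner, C5 is a terminal carbon with one hydrogen, drawn triply bonded to N4. N4 carries the formal positive charge, and N1, with one hydrogen, carries the formal negative charge. In the alkene, C9 bears the methoxy group and C2 bears a methyl group. The two substituents stand on the same side of the double bond as drawn.

The product is a five-membered ring. Going round it: C9, N1, N4, C5, C2, then round to C9 again. Two bonds form. C5-C2 forms between the two carbon ends, and N1-C9 forms between the nitrogen end and the carbon with the methoxy group. As drawn, C5-N4 drops to a double bond and C2-C9 drops to a single bond. At the transition state the reacting atoms form a ring of five atoms.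

Open questions before walking the path. Where on the path does the transition state lie? How high is the barrier? Do the two new bonds change together or one after the other? How long are the two contacts at the reactant end and at the product end of the stretch?

Conventions, so that I do not mix things up when I reread this: by bond order is meant the Wiberg bond order in the IAO basis. And for energies, what follows is electronic energy at B3LYP-D3(BJ)/def2-SVP in the gas phase wherever nothing else is named, with each barrier counted from the complex of the two partners.

Now the reactant end. The things to look at are the two contacts that become ring bonds, the carbon-carbon one and the nitrogen-carbon one, each with its length and bond order. The calculation finds that 2% into the stretch of the path in which the bonds change, the electronic energy at B3LYP-D3(BJ)/def2-SVP in the gas phase stands at 5.7 kcal/mol above the complex of the two partners; C5-C2 is 2.56 Å long (bond order 0.08), N1-C9 is 2.93 Å long (0.04).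

Next is the top of the profile and its place on the path. On position, the transition state lies at 23% of the stretch of the path in which the bonds change. The climb comes out as a barrier of 8.8 kcal/mol in electronic energy above the complex of the two partners at B3LYP-D3(BJ)/def2-SVP in the gas phase. A single-point energy on the same geometry yields a barrier of 12.0 kcal/mol in electronic energy above the complex of the two partners at ωB97M-V/def2-TZVP//B3LYP-D3(BJ)/def2-SVP in the gas phase.

Then the question of sequence, which is the one I care about for picturing the mechanism. Does the path show an intermediate stop? In the computed profile, the path has a single stage. As for the two ring bonds, along the path C5-C2 changes before N1-C9.

To put places on that, I want the position where each new bond has gone through the middle of its change. For the carbon-carbon contact, C5-C2 reaches half of its change at 33% of the stretch of the path in which the bonds change. For the nitrogen-carbon contact, N1-C9 reaches half of its change at 62% of that stretch.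

What remains is the product end. Look again at the same two bonds, now as members of the closed ring, and at the energy relative to the starting complex. In the optimised path, 100% into the stretch of the path in which the bonds change, the electronic energy at B3LYP-D3(BJ)/def2-SVP in the gas phase stands at 47.3 kcal/mol below the complex of the two partners; C5-C2 is 1.52 Å long (bond order 0.99), N1-C9 is 1.63 Å long (0.89).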